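`C/[N+:6]([CH2-:2])=[CH:8]/C#N.C[C:4]#[C:9]C(F)(F)F`

Two bonds have to be made: C8-C9 forms and C2-C4 forms. No bond of the drawn structures is broken outright. One reactant is `C/[N+:6]([CH2-:2])=[CH:8]/C#N`. In it N6 carries the formal positive charge, the methylene end C2 the negative one, and C8 holds the cyano group. The second reactant is the alkyne `C[C:4]#[C:9]C(F)(F)F`, with a methyl group on C4 and the trifluoromethyl group on C9. The triple bond C9-C4 drops to a double bond, and the double bond N6-C8 drops to a single bond. The result is `C[N:6]1[CH2:2][C:4](C)=[C:9](C(F)(F)F)[C@H:8]1C#N`, whose ring has five members: N6, C2, C4, C9 and C8.

What has to be known before any height can be quoted for this step? The convention comes before everything else: barriers are counted from the complex of the two partners; unless something else is named they are given in electronic energy, in the gas phase, at B3LYP-D3(BJ)/def2-SVP. The saddle point and the minima on both sides of it were optimised at B3LYP-D3(BJ)/def2-SVP; every other level named below is a single point on those structures.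

A sceptic then asks two things. How far does the barrier of this step depend on the level at which the energy is taken? And which way does each change of level go?

The shifts come before the heights. For the level with the same functional name, the calculation finds that in electronic energy in the gas phase, the change from B3LYP-D3(BJ)/def2-SVP to B3LYP/6-31G(d)//B3LYP-D3(BJ)/def2-SVP raises the barrier, counted from the complex of the two partners, by 2.1 kcal/mol (this shift includes the effect of dropping the dispersion correction). What does the remaining level do to the same quantity? Here the answer is that in electronic energy in the gas phase, the change from B3LYP-D3(BJ)/def2-SVP to ωB97X-D/6-311+G(d,p)//B3LYP-D3(BJ)/def2-SVP moves the barrier, counted from the complex of the two partners, by 1.0 kcal/mol, which counts as about the same.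

Only now are the heights themselves worth asking for. How high is the climb from the complex to the saddle point at each of the three levels? Taken in the same order of levels, with the saddle point and the minima on both sides kept as optimised at B3LYP-D3(BJ)/def2-SVP, the barrier in electronic energy above the complex of the two partners in the gas phase comes to 9.3 kcal/mol at B3LYP-D3(BJ)/def2-SVP, 11.4 kcal/mol at B3LYP/6-31G(d) and 10.3 kcal/mol at ωB97X-D/6-311+G(d,p).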